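Let us put one molecule on the board, `CC(C)[C:4]([CH2:3][O:2][CH:1]=[CH2:5])=[CH2:8]`, and one product beside it, `C=C(CCC=O)C(C)C`. Both paths run the same reaction, `CC(C)[C:4]([CH2:3][O:2][CH:1]=[CH2:5])=[CH2:8]>>CC(C)[C:4](=[CH2:3])[CH2:8][CH2:5][CH:1]=[O:2]`, and what differs between them is the shape of the transition state: a chair on one path, a boat on the other.

We walk along the chain. C5 is a terminal methylene, joined by a double bond to C1. C1 is joined to O2, O2 to the methylene C3, and C3 to C4. C4 bears the isopropyl group and is joined by a double bond to the terminal methylene C8. The two ends of this chain, C5 and C8, are the carbons that meet.

Now the changes. C5-C8 forms. O2-C3 breaks. C1-O2 rises to a double bond, and C3-C4 rises to a double bond. C5-C1 drops to a single bond, and C4-C8 drops to a single bond. On the product side, C1 is the carbon of an aldehyde group, joined to C5; C5 is joined to C8, C8 to C4, and C4 now carries C3 as a terminal methylene. The isopropyl group rides along, with none of its bonds among those that change.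

The reacting atoms C1, O2, C3, C4, C8 and C5 form a ring of six atoms at the transition state on both paths. The list of bonds is one and the same for the two, and the shape of that ring is what carries the two names. That leaves us with open questions. How high does each saddle point stand above the reactant? Which path does the calculation favour? And what sets the two saddle points apart?

We fix our terms now: the bond orders are of Wiberg's kind, in the IAO basis and the charges are IAO charges, at B3LYP-D3(BJ)/def2-SVP. Where does each saddle point stand on the way from reactant to product? The transition state is central in both paths. On the chair path, which has come further, the forming C5-C8 or the breaking O2-C3? O2-C3 is further along than C5-C8 at the chair transition state. We put the same question to the boat path. At the boat transition state, O2-C3 is further along than C5-C8.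

Now the heights of the two saddle points. What follows is electronic energy at ωB97M-V/def2-TZVP on geometries from B3LYP-D3(BJ)/def2-SVP in the gas phase wherever nothing else is named, with each barrier counted from the reactant at its lowest located minimum. With both structures in hand, from the chair path to the boat path the barrier in electronic energy above the reactant at its lowest located minimum at ωB97M-V/def2-TZVP//B3LYP-D3(BJ)/def2-SVP in the gas phase goes up by 3.6 kcal/mol, from 34.2 kcal/mol to 37.8 kcal/mol. The chair path is favoured over the boat path, of the paths computed. What about the overall step, from the reactant to the product that both paths share? Here the reaction energy in electronic energy between the separate, relaxed molecules of the two sides at ωB97M-V/def2-TZVP//B3LYP-D3(BJ)/def2-SVP in the gas phase on the chair path, -16.2 kcal/mol, and that on the boat path, -16.3 kcal/mol, are about the same.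

Next we lay the two saddle points side by side. The two paths are about the same in the mean share of their change in bond order that the two forming and breaking bonds have made, the charge on O2, the charge on C3 and the charge on C8, all at the transition state. So we turn to what differs. How evenly do the two changing bonds move on each path? The optimised structures have a synchronicity of 0.73 at the chair transition state beside a synchronicity of 0.68 at the boat transition state. And what of the charge on the carbon of the vinyl end? The calculation places -0.32 e on C5 at the chair transition state beside -0.34 e on C5 at the boat transition state.

A further pair of barriers belongs on the board. The barrier in electronic energy above the reactant at its lowest located minimum at B3LYP-D3(BJ)/def2-SVP in the gas phase on the chair path, 28.6 kcal/mol, is lower than that on the boat path, 32.1 kcal/mol.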